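`c1cc(-c2ccncc2)[c:6]([N:7]=[N+:1]=[N-:2])[n:8]c1`

Question: which bonds change in this step, between which atoms, and how high is its barrier? The reacting atoms sit on one edge of a pyridine ring. C6 is a ring carbon and carries the azide chain; one of its ring neighbours is the ring nitrogen N8, and the other is a ring carbon that bears a second pyridine ring, joined there through the carbon opposite that ring's nitrogen. The reaction as drawn is `c1cc(-c2ccncc2)[c:6]([N:7]=[N+:1]=[N-:2])[n:8]c1>>c1cc(-c2ccncc2)[c:6]2[n:7][n:1][n:2][n:8]2c1`. As drawn, from left to right, this step is an azide-tetrazole ring closure. The azide chain runs from C6 through N7 and N1 to N2, with a formal plus charge on N1 and a formal minus charge on N2. N2 is the free end of the chain, bonded to N1 alone. N8 has its two ring bonds and carries no substituent. Both N2 and N8 lie within reach of a new bond, as the chain and the ring nitrogen hang on the same carbon, C6. In this step one bond forms, N8-N2, and no bond breaks. C6-N7 is a single bond in the azide as drawn, and it gains double-bond character in the product. N7-N1 and N1-N2 are drawn as double bonds in the azide and are plain members of the new ring in the product. What is new in the product is a five-membered ring of one carbon and four nitrogens, C6, N7, N1, N2 and N8, which shares C6 and N8 with the six-membered ring. N8 now bears three ring bonds, and the formal charges of the azide are gone as drawn. The second pyridine ring stands in the product as it stood in the reactant. On geometries from B3LYP-D3(BJ)/def2-SVP throughout: electronic energies in the gas phase, with barriers from the reactant at its lowest located minimum. This step's barrier is 19.6 kcal/mol at B3LYP-D3(BJ)/def2-SVP and 19.8 kcal/mol at B3LYP-D3(BJ)/def2-TZVP: it moves by +0.2 kcal/mol. Of its class 355 steps are computed alike: for them that move has a median of -0.1 kcal/mol, and eight of ten lie between -0.5 kcal/mol and +0.7 kcal/mol: this step lies inside that span. Between B3LYP-D3(BJ)/def2-SVP and B3LYP-D3(BJ)/def2-TZVP the class's median move is small, -0.1 kcal/mol: on a next step of this class computed alike it is the allowance that counts: 0.8 kcal/mol around the barrier at B3LYP-D3(BJ)/def2-SVP with the median added, as in eight of ten or more of these steps. For this step too the sum came within the allowance: 19.5 kcal/mol, 0.3 kcal/mol from its barrier at B3LYP-D3(BJ)/def2-TZVP.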